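The forecaster could see the drawn structures, the bonds that change, the level and the medium. It could see no number of the calculation, neither an energy nor a length.

What is drawn? The reaction is `C[C:3](=O)[N:7](C)/[CH:2]=[C:8](\C)O>>C[C:3](=O)[C@H:2]1[C@:8](C)(O)[N:7]1C`. On the left, N7 carries three groups: a methyl group, the acetyl carbon C3 and the alkene carbon C2. C2 is double-bonded to C8, and C8 bears a hydroxyl group and a methyl group. On the right, N7, C2 and C8 make up a three-membered ring, the acetyl group sits on C2, and C8 keeps its hydroxyl and methyl groups. Two bonds form and one breaks: C3-C2 forms, N7-C8 forms and N7-C3 breaks. C8-C2 drops to a single bond.

What should such a change cost, and what should the saddle point look like? The forecaster pictured a cyclic arrangement of four centres. It argued that C3 would have to reach across to C2 and that N7 would have to bend toward C8. The forecaster reasoned that the nitrogen lone pair would have to rotate out of amide conjugation. The forecaster judged that this much reorganization should be paid for in the barrier. Losing the amide stabilization and closing a three-membered ring should leave the product above the reactant. The transition state should therefore be late and look like the product. Both new bonds were expected to be substantially formed there, with C3-C2 and N7-C8 at similar lengths.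

How high is the barrier? Unless something else is named, an energy here is an electronic energy at M06-2X/def2-TZVP on geometries from B3LYP-D3(BJ)/def2-SVP in the gas phase, and a barrier is counted from the minimum at the reactant end of the path. In the calculation, keeping the structures of the saddle point and of the minima on both sides as B3LYP-D3(BJ)/def2-SVP gave them, the barrier in electronic energy above the minimum at the reactant end of the path in the gas phase is 81.5 kcal/mol at B3LYP-D3(BJ)/def2-SVP, 76.9 kcal/mol at ωB97M-V/def2-TZVP and 76.5 kcal/mol at M06-2X/def2-TZVP. The blind forecast of 50.0 kcal/mol for the barrier in electronic energy above the minimum at the reactant end of the path at M06-2X/def2-TZVP//B3LYP-D3(BJ)/def2-SVP in the gas phase came out 26.5 kcal/mol too low. Next comes a reaction energy in electronic energy between the minima at the two ends of the path at M06-2X/def2-TZVP//B3LYP-D3(BJ)/def2-SVP in the gas phase that comes to 23.5 kcal/mol.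

How far apart are C3 and C2 at the saddle point? The optimised structure has a C3-C2 distance of 1.95 Å at the transition state. The forecast of 2.05 Å for C3-C2 came out 0.10 Å too long, which counts as a hit. The product has a C3-C2 distance of 1.50 Å at the product end of the path.

And N7 and C8? Here the computed saddle point has an N7-C8 distance of 1.55 Å at the transition state. The forecast of 2.00 Å for N7-C8 came out 0.45 Å too long. The finished ring has an N7-C8 distance of 1.44 Å at the product end of the path.

What of the bond that breaks? The path starts with an N7-C3 distance of 1.39 Å at the reactant end of the path, and the saddle point has an N7-C3 distance of 1.50 Å at the transition state. N7-C3 at the transition state, 1.50 Å, is shorter than N7-C8, 1.55 Å.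

Where do the charges go? The charges are IAO charges and the bond orders are of Wiberg's kind, in the IAO basis, at B3LYP-D3(BJ)/def2-SVP. The acetyl carbon shows a charge of 0.42 e on C3 at the reactant end of the path and a charge of 0.43 e on C3 at the transition state. The nitrogen shows a charge of -0.18 e on N7 at the reactant end of the path and a charge of -0.11 e on N7 at the transition state. At the hydroxyl-bearing carbon the calculation has a charge of 0.23 e on C8 at the reactant end of the path and a charge of 0.32 e on C8 at the transition state. Its alkene partner carries a charge of -0.18 e on C2 at the reactant end of the path and a charge of -0.32 e on C2 at the transition state.

How far have the bonds come at the saddle point? The computed structure has a C3-C2 bond order of 0.39, an N7-C8 bond order of 0.76 and an N7-C3 bond order of 0.82. The link between the two alkene carbons stands at a C8-C2 bond order of 1.05. For the forming pair, C3-C2 has covered 40% of the way to its product bond order, and N7-C8 has covered 80% of the way to its product bond order. On the breaking side, N7-C3 has covered 31% of the way to its product bond order. As for the sequence, along the path C3-C2 lags behind N7-C8, and along the path N7-C3 lags behind N7-C8. As for its form, along the path the bonds change in one stage. On average the three forming and breaking bonds stand at 50% of their change in bond order at the transition state. The blind forecast that the transition state would be late does not hold: this is a central transition state.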